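`CO[C@@:1]12[CH:6]=[CH:4][C@@H:5]([O:10][C:7]1=O)[C:2](SC)=[CH:11]2>>CO[c:1]1[cH:6][cH:4][cH:5][c:2](SC)[cH:11]1.O=[C:7]=[O:10]`

`CS[C:2]1=[CH:11][C@:1]2(Cl)[C:7](=O)[O:10][C@H:5]1[CH:4]=[CH:6]2>>O=[C:7]=[O:10].CS[c:2]1[cH:5][cH:4][cH:6][c:1](Cl)[cH:11]1`

One class holds both reactions shown: taken from left to right as drawn, either one is a retro-Diels-Alder loss of carbon dioxide from the bicyclic adduct of a 2-pyrone and an alkyne.

The single change between the two structures: the methoxy member carries a methoxy group on C1, and the chloro member carries a chlorine atom there. Left-hand side of each: one bicyclic molecule. Its six-membered carbon ring runs C1, C6, C4, C5, C2, C11, with double bonds at C6-C4 and C11-C2 and a methylthio group on C2. A lactone bridge, C7 with its carbonyl oxygen plus O10, links C1 to C5. Right-hand side of each: two molecules, carbon dioxide and a benzene ring carrying the methylthio group and the group from C1. The bond changes are the same for both members. C1-C7 and C5-O10 break, and no new bond forms between atoms that were apart. O10-C7 rises to a double bond in the carbon dioxide, which is made up of C7, O10 and the carbonyl oxygen. Where the varied group sits: on the left, directly on C1, an atom whose bond to C7 breaks, and three bonds from C5 along the ring in either direction. On the right it is on C1 of the benzene ring, with one ring carbon, C11, between it and C2.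

Reactants and products keep their gas-phase structures, and the solvent model is applied to these in a single-point calculation; the four reaction energies are electronic energies, computed at B3LYP-D3(BJ)/def2-SVP; both reaction energies are defined alike: the difference between the separate, relaxed molecules of the two sides, with the left-hand side subtracted; two reaction energies within 1.0 kcal/mol of each other are too close to call; otherwise the more negative one is named as the lower.

In the gas phase, -51.2 kcal/mol is computed as the reaction energy of the methoxy member, -50.0 kcal/mol as that of the chloro member; the difference comes to 1.2 kcal/mol, and the lower value belongs to the methoxy member.

In a conductor-like polarizable continuum model of acetonitrile the reaction energy of the methoxy member is -49.4 kcal/mol and that of the chloro member -47.0 kcal/mol; the two differ by 2.4 kcal/mol, with the methoxy member the lower.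

Run the chloro member's reaction forwards and the methoxy member's backwards, on paper: the energy of that exchange is the chloro member's reaction energy less the methoxy member's.

As the medium changes, the methoxy member's reaction energy shifts by +1.8 kcal/mol, the chloro member's by +3.0 kcal/mol: the difference goes from +1.2 kcal/mol to +2.4 kcal/mol, a change of 1.2 kcal/mol.

In this class, where 326 pairs of 245 reactions are counted, a reaction energy shifts by 3.1 kcal/mol in the median, a difference by 0.3 kcal/mol (sizes only); eight in ten differences change by 0.5 kcal/mol at most; of 247 pairs with a lower member in the gas phase, that member is still the lower in the conductor-like model of acetonitrile in 234, the other one in none, and the call is too close in 13; this pair is part of that count.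

Given a further pair from this class, estimate the difference in the conductor-like model of acetonitrile by the one in the gas phase; eight times out of ten the two lie within 0.5 kcal/mol; of the 247 ranked pairs the ranking survives in 234; single reaction energies are shifted at least twice as much, 3.1 kcal/mol against 0.3 kcal/mol in the median; the 0.5 kcal/mol reflects how the differences scatter, not how accurate the continuum model is.

The rule, applied to this pair, misses by 1.2 kcal/mol, outside the 0.5 kcal/mol allowed; in the gas phase as in the conductor-like model of acetonitrile, the lower reaction energy belongs to the methoxy member.

How often such an estimate holds was counted on some computed cases of the class; for further cases it may hold less often.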